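The question is what barrier each orientation of the azide on the alkyne has in the cycloaddition of `N#Cc1ccc([N:2]=[N+:6]=[N-:1])cc1` with `[CH:5]#[C:9]CC(=O)OC`, and what gap lies between the two.

In the azide, N2 carries the aryl ring, with the cyano group para to the nitrogen. N6 is the central nitrogen and N1 the terminal one, and no group stands on N1. In the alkyne, C5 is the terminal carbon and carries its hydrogen. C9 carries the methylene that leads to the ester group.

The fork lies in which nitrogen meets which carbon. The path named substituted carbon at substituted nitrogen runs `N#Cc1ccc([N:2]=[N+:6]=[N-:1])cc1.COC(=O)C[C:9]#[CH:5]>>COC(=O)C[c:9]1[n:2](-c2ccc(C#N)cc2)[n:6][n:1][cH:5]1`. Here N2-C9 forms and N1-C5 forms, and the product is `COC(=O)Cc1cnnn1-c1ccc(C#N)cc1`. The path named substituted carbon at terminal nitrogen runs `N#Cc1ccc([N:2]=[N+:6]=[N-:1])cc1.COC(=O)C[C:9]#[CH:5]>>COC(=O)C[c:9]1[n:1][n:6][n:2](-c2ccc(C#N)cc2)[cH:5]1`. Here N2-C5 forms and N1-C9 forms, and the product is `COC(=O)Cc1cn(-c2ccc(C#N)cc2)nn1`. Both products hold a five-membered ring of three nitrogens and two carbons.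

The forecaster reasoned that the methylene would insulate the ester group from the triple bond, and it reasoned that the alkyne would stay almost unpolarized. The forecaster thought that the cyano-bearing ring would pull electron density from N2, and it mistook N1 for the nucleophilic end, which in an azide is the substituted nitrogen. The forecaster argued that N1 should pair with C9, and that N2 should pair with the small, exposed C5. That pairing would also keep the methylene-ester arm away from the aryl ring. The forecaster expected that the substituted carbon at terminal nitrogen path would have the lower barrier, and it reasoned that the non-conjugating arm would limit the gap.

The level is ωB97M-V/def2-TZVP//B3LYP-D3(BJ)/def2-SVP in the gas phase, the energies are given in electronic energy and a barrier is counted from the separated molecules, unless something else is named. On the two barriers themselves, the blind forecast that the substituted carbon at terminal nitrogen path would have the lower barrier does not hold: the barrier in electronic energy above the separated molecules at ωB97M-V/def2-TZVP//B3LYP-D3(BJ)/def2-SVP in the gas phase on the substituted carbon at terminal nitrogen path, 19.6 kcal/mol, is higher than that on the substituted carbon at substituted nitrogen path, 16.8 kcal/mol. The blind forecast of 1.5 kcal/mol for the gap by which the substituted carbon at terminal nitrogen path would lie below the other, both barriers taken in electronic energy above the separated molecules at ωB97M-V/def2-TZVP//B3LYP-D3(BJ)/def2-SVP in the gas phase, came out 4.3 kcal/mol too large.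

The bond orders are of Wiberg's kind, in the IAO basis and the charges are IAO charges, at B3LYP-D3(BJ)/def2-SVP. In the optimised structure of one saddle point, N1-C5 at the transition state of the substituted carbon at substituted nitrogen path, 2.07 Å, is shorter than N2-C9, 2.27 Å. The other saddle point has its own pair of distances, and N2-C5 at the transition state of the substituted carbon at terminal nitrogen path, 2.23 Å, is longer than N1-C9, 2.13 Å. At the transition state of the substituted carbon at terminal nitrogen path, N1-C9 and N2-C5 are about equally far along. The transition state is early in both paths.

Between the two saddle points, the barrier in electronic energy above the separated molecules at ωB97M-V/def2-TZVP//B3LYP-D3(BJ)/def2-SVP in the gas phase of the substituted carbon at terminal nitrogen path lies 2.8 kcal/mol above that of the substituted carbon at substituted nitrogen path. The substituted carbon at substituted nitrogen path is favoured over the substituted carbon at terminal nitrogen path, of the paths computed.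

Charges on the reacting atoms come next. At N2, the charge on N2 at the transition state of the substituted carbon at substituted nitrogen path, -0.20 e, is more negative than that at the transition state of the substituted carbon at terminal nitrogen path, -0.17 e. At N1, the charge on N1 at the transition state of the substituted carbon at substituted nitrogen path, -0.12 e, and that at the transition state of the substituted carbon at terminal nitrogen path, -0.14 e, are about the same. The alkyne carbons of the one saddle point carry a charge of 0.01 e on C9 at the transition state of the substituted carbon at substituted nitrogen path and a charge of -0.20 e on C5. Those of the other carry a charge of -0.17 e on C5 at the transition state of the substituted carbon at terminal nitrogen path and a charge of -0.02 e on C9.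

Beyond the saddle points lie the products, and the reaction energy in electronic energy between the separate, relaxed molecules of the two sides at ωB97M-V/def2-TZVP//B3LYP-D3(BJ)/def2-SVP in the gas phase on the substituted carbon at substituted nitrogen path, -72.2 kcal/mol, is higher than that on the substituted carbon at terminal nitrogen path, -74.2 kcal/mol. For comparison, the barrier in electronic energy above the separated molecules at B3LYP-D3(BJ)/def2-SVP in the gas phase on the substituted carbon at terminal nitrogen path, 13.5 kcal/mol, is higher than that on the substituted carbon at substituted nitrogen path, 10.0 kcal/mol.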